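Let us write the step on the board: `C[C:5]1=[N+:4]([O-:2])CCC1.CO[C:1]#[C:3]C>>CO[C:1]1=[C:3](C)[O:2][N:4]2CCC[C@:5]21C`. The forecaster thought at once of polarity: the methoxy group on C1 should push electron density onto C3, and that should make C3 the nucleophilic end of the triple bond. The step drawn here, read from left to right, is a 1,3-dipolar cycloaddition of a nitrone to an alkyne. Partner A is `C[C:5]1=[N+:4]([O-:2])CCC1`, which bears O2, N4 and C5, and partner B is `C[C:3]#[C:1]OC`, which bears C1 and C3.

In the forecaster's view O2 would be the nucleophilic end of the nitrone and C5 its electrophilic end. The forecaster reasoned that a nucleophilic O2 would then have to bond to a nucleophilic C3, and that an electrophilic C5 would have to bond to an electrophilic C1. It reasoned that this poor match should weaken the charge-transfer help that a matched pair would enjoy. C5 carries a methyl group and sits in the ring, and the forecaster expected a further cost from bringing that carbon up to C1 with its methoxy group. Bending the linear alkyne should add to the bill as well. The forecaster concluded that the barrier should stand clearly above that of a matched nitrone addition.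

What about the shape of the saddle point? The forecaster reasoned that the poor match should keep the two new contacts fairly even. It still expected C5-C1 to be the longer contact and O2-C3 the shorter. The forecaster pictured the two alkyne carbons as only partly bent. It judged that the transition state would sit at a central position along the path.

Now we turn to the calculation and begin with those two contacts. The optimised structure has C5-C1 at 2.15 Å at the transition state. The forecast of 2.30 Å for C5-C1 is 0.15 Å longer than the calculated value and counts as a hit. At the oxygen end we find O2-C3 at 2.20 Å. The forecast of 2.10 Å for O2-C3 is 0.10 Å shorter than the calculated value and counts as a hit. The product, for comparison, has C5-C1 at 1.51 Å at the product end of the path and O2-C3 at 1.38 Å.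

How far along is the electronic reorganisation at the saddle point? Charges are IAO charges and bond orders are Wiberg bond orders in the IAO basis, at B3LYP-D3(BJ)/def2-SVP. Here we have C5-C1 with a bond order of 0.33 at the transition state and O2-C3 with a bond order of 0.28. Alongside them stand C5-N4 with a bond order of 1.32, C1-C3 with a bond order of 2.34 and N4-O2 with a bond order of 1.25. The two forming bonds have made 31% of their change in bond order on average. The blind forecast that the transition state would be central does not hold: the transition state is early.

That leaves the energy, so let us fix our terms on the board. The setting, unless another is named: electronic energy, ωB97M-V/def2-TZVP//B3LYP-D3(BJ)/def2-SVP, the gas phase, with a barrier measured from the separated molecules. Reshaping each molecule has its price, and the electronic distortion energy of partner A at B3LYP-D3(BJ)/def2-SVP in the gas phase, 14.9 kcal/mol, is larger than that of partner B, 13.3 kcal/mol. Against that cost stands an electronic interaction energy of -19.4 kcal/mol between the two distorted partners at the transition state at B3LYP-D3(BJ)/def2-SVP in the gas phase. Across the whole step we have a reaction energy of -51.8 kcal/mol between the separate, relaxed molecules of the two sides, in electronic energy at ωB97M-V/def2-TZVP//B3LYP-D3(BJ)/def2-SVP in the gas phase. Now the height of the climb. One set of structures, the saddle point and the minima on both sides as optimised at B3LYP-D3(BJ)/def2-SVP, gives a barrier in electronic energy above the separated molecules in the gas phase of 8.9 kcal/mol at B3LYP-D3(BJ)/def2-SVP, 14.4 kcal/mol at B3LYP-D3(BJ)/def2-TZVP, 8.3 kcal/mol at PBE0-D3(BJ)/def2-SVP, 15.3 kcal/mol at ωB97X-D/6-311+G(d,p) and 13.7 kcal/mol at ωB97M-V/def2-TZVP. The blind forecast of 19.0 kcal/mol for the barrier in electronic energy above the separated molecules at ωB97M-V/def2-TZVP//B3LYP-D3(BJ)/def2-SVP in the gas phase lies 5.3 kcal/mol over the calculated value.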